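Read from the drawing, the reacting atoms of this step carry a methyl group and an amino group: `C[c:3]1o[cH:9][c:5](N)[cH:2]1>>C[C@:3]12O[C@H:9]1[C:5](N)=[CH:2]2`. What changes in this step is this: a carbon-carbon bond forms, an aromatic carbon-carbon bond becomes a double bond, two aromatic carbon-carbon bonds become single bonds and two aromatic carbon-oxygen bonds become single bonds; the class of this step holds steps that start from one molecule, taken from a public data set and computed anew, that share one pattern of such changes with it. The sorting looks at the changing bonds and at which of them share an atom, at nothing beyond in the molecule; the members hold up to 10 non-hydrogen atoms.

The reactant is a furan, a five-membered ring of four carbons and one oxygen. C3 stands next to the ring oxygen and bears the methyl group. C9, on the other side of that oxygen, bears a hydrogen. C5 is bonded to C9 and bears the amino group, and C2, which bears a hydrogen, links C5 to C3. The oxygen is the one ring atom that carries no label. In the drawn reactant, C3 and C9 are both bonded to the oxygen, but not to each other. The one new bond of the step is C3-C9, which closes across the ring. C3-C2 drops to a single bond, C5-C9 drops to a single bond, and C5-C2 rises to a double bond. The product is a bicyclic molecule whose two rings share C3-C9: a three-membered ring of C3, C9 and the oxygen, and a four-membered ring of C3, C9, C5 and C2 that holds the double bond. C3 now bears the methyl group, the oxygen, C9 and C2; C9 bears a hydrogen, the oxygen, C3 and C5.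

One level throughout, B3LYP-D3(BJ)/def2-SVP, geometries and harmonic frequencies included; 298.15 K, an ideal gas at 1 atm; in this class one molecule passes through the saddle point; each barrier is taken from the minimum at the reactant end of the path. To the electronic barrier are added the changes in zero-point energy and thermal enthalpy and the entropy term, which is minus the temperature times the change in entropy. This step's barrier is 92.5 kcal/mol in electronic energy and 89.0 kcal/mol in free energy: a correction of -3.5 kcal/mol. By itself the entropy term is -0.4 kcal/mol: on one molecule's way to the saddle point, translation and nearly all rotation stay as they were. Over 57 counted steps of the class: a median correction of -2.7 kcal/mol, -3.5 kcal/mol to -1.8 kcal/mol for four in five; this step's correction lies at the lower end of that range. Taking 2.7 kcal/mol off the electronic barrier of each of these steps gave the one in free energy to within 0.9 kcal/mol in at least four cases in five: the margin to keep. Tried on this step: 92.5 kcal/mol with 2.7 kcal/mol taken off comes to 89.8 kcal/mol; the calculation gives 89.0 kcal/mol: 0.8 kcal/mol off, inside the margin.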